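The alkene `COC(OC)[C:4]1=[CH:1]CCC1` is a five-membered carbocycle with one double bond, between C4 and C1. C4 bears the dimethoxymethyl group, a carbon with two methoxy groups and one hydrogen, and C4 carries no hydrogen of its own. C1 bears one hydrogen. Each of the two alkene carbons is also joined to a ring methylene. The partner, nitrous oxide `[N-:9]=[N+:3]=[O:8]`, is a chain of three atoms: N9 at one end with a formal negative charge, N3 in the middle with a formal positive charge, and O8 at the other end. Each end of this chain can bond to either alkene carbon, and two orientations result.

One orientation places the dimethoxymethyl-bearing carbon at oxygen: `[N-:9]=[N+:3]=[O:8].COC(OC)[C:4]1=[CH:1]CCC1>>COC(OC)[C@@:4]12CCC[C@@H:1]1[N:9]=[N:3][O:8]2`. Here O8-C4 forms and N9-C1 forms. The other orientation places that carbon at nitrogen: `[N-:9]=[N+:3]=[O:8].COC(OC)[C:4]1=[CH:1]CCC1>>COC(OC)[C@:4]12CCC[C@H:1]1[O:8][N:3]=[N:9]2`. Here O8-C1 forms and N9-C4 forms. On both paths C4-C1 drops to a single bond and O8-N3 drops to a single bond. In each product the carbocycle and a new ring of five atoms share C4 and C1.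

The forecaster reasoned that N9 would be the more reactive end of the chain. It reasoned that O8 would be the sluggish end, holding its electrons tightly. The forecaster judged that the dimethoxymethyl group would be a weak acceptor and no donor. The bond at N9 was expected to run ahead of the bond at O8. The forecaster argued that this leading bond should go to C4, where the substituent could accept some of the negative character building on the alkene, but this premise is probably mistaken, since a leading bond at C4 would leave any such character mainly on C1, away from the substituent. The reverse orientation would bring the reluctant O8 to the more substituted C4, and that approach, on the forecaster's premise, should draw no real help from the substituent. The forecaster expected that the path with the dimethoxymethyl-bearing carbon at nitrogen would have the lower barrier.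

Unless the sentence names something else, read every energy as electronic energy at ωB97M-V/def2-TZVP on geometries from B3LYP-D3(BJ)/def2-SVP in the gas phase and every barrier as measured from the separated molecules. The blind forecast that the dimethoxymethyl-bearing carbon at nitrogen path would have the lower barrier does not hold: the barrier in electronic energy above the separated molecules at ωB97M-V/def2-TZVP//B3LYP-D3(BJ)/def2-SVP in the gas phase on the dimethoxymethyl-bearing carbon at nitrogen path, 25.3 kcal/mol, and that on the dimethoxymethyl-bearing carbon at oxygen path, 25.3 kcal/mol, are about the same.

What do the two saddle points look like? Bond orders are Wiberg bond orders in the IAO basis and charges are IAO charges, at B3LYP-D3(BJ)/def2-SVP. At each transition state the reacting atoms form a ring of five atoms. With the dimethoxymethyl-bearing carbon at oxygen, the optimised structure has O8-C4 at 2.13 Å and N9-C1 at 2.01 Å at the transition state of the dimethoxymethyl-bearing carbon at oxygen path. With that carbon at nitrogen, the saddle point has O8-C1 at 2.11 Å and N9-C4 at 2.04 Å at the transition state of the dimethoxymethyl-bearing carbon at nitrogen path. The transition state is early in both paths.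

Next come the alkene carbons. With oxygen approaching C4, the calculation places a charge of 0.05 e on C4 at the transition state of the dimethoxymethyl-bearing carbon at oxygen path and a charge of -0.12 e on C1. With nitrogen approaching C4, the computed structure carries a charge of -0.01 e on C4 at the transition state of the dimethoxymethyl-bearing carbon at nitrogen path and a charge of -0.07 e on C1. Turning to the two ends of the nitrous oxide chain, the two paths are about the same in the charge on O8 and the charge on N9, all at the transition state.

How far apart do the two barriers lie? The barrier in electronic energy above the separated molecules at ωB97M-V/def2-TZVP//B3LYP-D3(BJ)/def2-SVP in the gas phase of the dimethoxymethyl-bearing carbon at oxygen path and that of the dimethoxymethyl-bearing carbon at nitrogen path lie 0.0 kcal/mol apart, which counts as about the same. The dimethoxymethyl-bearing carbon at nitrogen path and the dimethoxymethyl-bearing carbon at oxygen path lie too close to name a winner.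

Now the two products. The reaction energy in electronic energy between the separate, relaxed molecules of the two sides at ωB97M-V/def2-TZVP//B3LYP-D3(BJ)/def2-SVP in the gas phase on the dimethoxymethyl-bearing carbon at nitrogen path, -17.4 kcal/mol, and that on the dimethoxymethyl-bearing carbon at oxygen path, -18.4 kcal/mol, are about the same.

A second pair of barriers completes the comparison. The barrier in electronic energy above the separated molecules at B3LYP-D3(BJ)/def2-SVP in the gas phase on the dimethoxymethyl-bearing carbon at nitrogen path, 19.8 kcal/mol, and that on the dimethoxymethyl-bearing carbon at oxygen path, 19.7 kcal/mol, are about the same.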